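The first thought on seeing the structures goes to the reaction as drawn: `n1cnc(c2c1n(cn2)[C@H]1[C@@H]([C@H](O)[C@@H](COS(=O)(NC(=O)[C@H]2[N:8](CC2)CCC[CH2:5][Br:2])=O)O1)O)N>>n1([C@H]2[C@@H]([C@H](O)[C@H](O2)COS(=O)(=O)NC(=O)[C@@H]2CC[N+:8]23[CH2:5]CCC3)O)c2ncnc(N)c2nc1.[Br-:2]`. The drawing shows a displacement of bromide by an amine of the same chain, which closes a ring. The drawn reactant carries a four-membered ring with one nitrogen, and a chain of four carbons on that nitrogen ends in bromine. The bonds that change are N8-C5, which forms, and C5-Br2, which breaks.

The forecaster reasoned that a neutral molecule turning into a separated cation and anion in the gas phase would need a late, strongly polarized transition state. The forecaster judged that the small ring and the neighbouring acyl-bearing carbon would lower the nucleophilicity of the nitrogen. A spiro quaternary centre on a small ring was thought to add a further penalty. The bent approach needed to close a five-membered ring should cost something too. Against this, bromide should be a good leaving group and the primary carbon C5 should be open to attack. The close ion pair should also help, and the acidic sulfamoyl amide hydrogen and the sugar hydroxyl groups might reach the departing bromide in a weak contact. The forecaster concluded with one figure for the barrier by balancing these effects. The forecaster expected C5-Br2 to be strongly stretched at the transition state, in keeping with a late, charge-separated structure. The forecaster expected N8-C5 to be fairly advanced but somewhat long because of the bent approach.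

The source of both energies and geometries is the neural network potential OrbMol v2. Gas-phase electronic energy is meant, counted from the path's first minimum. The computation returns a 25.1 kcal/mol barrier, and the blind forecast of 22.0 kcal/mol for the barrier lay 3.1 kcal/mol too low. For the step as a whole, the computed energies give a reaction energy that comes to 8.7 kcal/mol from start to end of the path, with the products still together as an ion pair. The path began from one starting conformer.

Now the structure of the saddle point. GFN2-xTB yielded the bond orders, of Wiberg's kind. That structure carries N8-C5 with a bond order of 0.35 at the transition state, beside C5-Br2 with a bond order of 0.52. The reactant has a C5-Br2 distance of 1.96 Å at the start of the path. At the saddle point the breaking bond appears as C5-Br2 at 2.52 Å at the saddle point; the guess of 2.58 Å for C5-Br2 lay 0.06 Å too long. The product has N8-C5 measuring 1.52 Å in the path's last minimum. The optimised transition state has an N8-C5 distance of 1.99 Å at the saddle. The guess of 2.10 Å for N8-C5 was 0.11 Å too long. The potential mimics ωB97M-V in def2-TZVPD. The reaction energy is uphill only because nothing solvates the ions in the gas phase: in a polar solvent such a ring closure runs downhill, to the ammonium salt.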